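We read the bonds off this drawing: `C/[CH:2]=[CH:4]/[CH2:6][SiH2:3]c1ccccc1F>>C[C@H:2]([CH:4]=[CH2:6])[SiH2:3]c1ccccc1F`. Si3-C6 breaks and Si3-C2 forms. In the same step, C6-C4 rises to a double bond and C4-C2 drops to a single bond. The step drawn here, read from left to right, is a 1,3-silyl shift of an allylsilane.

Let us look at what travels. Si3 carries two hydrogens and a benzene ring, and that ring has a fluorine on the carbon next to the point of attachment. All of this stays as drawn. On the left, Si3 is bonded to the methylene end, C6. On the right, it is bonded to C2, the carbon that bears the methyl group. C2 ends up with four different groups around it, and the product is drawn with one definite configuration there.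

We put three questions on the board. How high is the saddle point for this shift? From which point do we start the count? What becomes of the number when the same structures go to other levels?

Energies are given in electronic energy at ωB97M-V/def2-TZVP//B3LYP-D3(BJ)/def2-SVP in the gas phase, unless something else is named, and a barrier is counted from the reactant at its lowest located minimum. The step has a barrier of 49.6 kcal/mol in electronic energy above the reactant at its lowest located minimum at ωB97M-V/def2-TZVP//B3LYP-D3(BJ)/def2-SVP in the gas phase.

That is one number for this saddle point, and we can start the count somewhere else. The path has a minimum of its own at the reactant end, and from there we read a barrier of 48.4 kcal/mol in electronic energy above the minimum at the reactant end of the path at ωB97M-V/def2-TZVP//B3LYP-D3(BJ)/def2-SVP in the gas phase.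

Now for the third question. We hold the structures in place and change the level. The barrier in electronic energy above the reactant at its lowest located minimum in the gas phase, always with the saddle point and the minima on both sides as optimised at B3LYP-D3(BJ)/def2-SVP, comes to 52.3 kcal/mol at B3LYP-D3(BJ)/def2-SVP, 49.4 kcal/mol at M06-2X/6-31G(d), 52.7 kcal/mol at ωB97X-D/def2-SVP and 49.6 kcal/mol at ωB97M-V/def2-TZVP.

We take the shifts one at a time. In the case of the first comparison, going from B3LYP-D3(BJ)/def2-SVP to M06-2X/6-31G(d)//B3LYP-D3(BJ)/def2-SVP, in electronic energy in the gas phase, lowers the barrier, counted from the reactant at its lowest located minimum, by 2.9 kcal/mol. We write the second comparison beside it: going from B3LYP-D3(BJ)/def2-SVP to ωB97X-D/def2-SVP//B3LYP-D3(BJ)/def2-SVP, in electronic energy in the gas phase, moves the barrier, counted from the reactant at its lowest located minimum, by 0.4 kcal/mol, which counts as about the same.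

Where does the step lead us? The shift ends with a reaction energy in electronic energy between the minima at the two ends of the path at ωB97M-V/def2-TZVP//B3LYP-D3(BJ)/def2-SVP in the gas phase that comes to 4.2 kcal/mol. We also note a reaction energy in electronic energy between the minima at the two ends of the path at B3LYP-D3(BJ)/def2-SVP in the gas phase that comes to 4.4 kcal/mol.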